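An ester group and a methoxy group sit right next to the reacting carbons in this step: `COC(=O)[C:9]1=[C:6](OC)[C@@H:7]2CC[C@H:8]1[C:5]2=[O:2]>>COC(=O)[C:9]1=[CH:8]CC[CH:7]=[C:6]1OC.[C-:5]#[O+:2]`. As drawn, from left to right, this step is a cheletropic loss of carbon monoxide from a cyclic ketone to a diene. The reactant is a bicyclic ketone. Its carbonyl carbon C5, double-bonded to O2, forms a one-atom bridge between C7 and C8, and each of these two carbons carries one hydrogen. A second bridge between them is made of two methylene groups. The third bridge is C6 and C9, joined by a double bond. C6 bears the methoxy group and is bonded to C7; C9 bears the ester group and is bonded to C8. On the product side stand two molecules. One is carbon monoxide, with C5 and O2 drawn triple-bonded, a negative formal charge on C5 and a positive one on O2. The other is a six-membered carbon ring holding two double bonds, joined through a single bond. The two bonds that break are C7-C5 and C8-C5. No pair of atoms that is unbonded in the reactant is bonded in the products. C7-C6 rises to a double bond, and so does C9-C8, while C6-C9 drops to a single bond. Each reaction energy is taken between the separate, relaxed molecules of the two sides; electronic energies in the gas phase are used throughout; one set of geometries, optimised at B3LYP-D3(BJ)/def2-SVP, serves both levels. For this step the calculation gives a reaction energy of 7.4 kcal/mol at M06-2X/def2-TZVP and of 9.8 kcal/mol at ωB97M-V/def2-TZVP: a shift of +2.4 kcal/mol. For this class (454 counted steps), the shift has its median at +1.8 kcal/mol; +1.0 kcal/mol to +2.6 kcal/mol holds eight of ten; this step, one of those counted, lies inside that span. On a further step of the class, its reaction energy at M06-2X/def2-TZVP plus 1.8 kcal/mol stands for the one at ωB97M-V/def2-TZVP; 0.8 kcal/mol is the margin, as far as that span reaches from the median; it is the shift's spread that the margin measures: how near either level comes to the true value is another matter. For this step the rule yields 7.4 kcal/mol plus 1.8 kcal/mol, that is 9.2 kcal/mol; the calculation at ωB97M-V/def2-TZVP has 9.8 kcal/mol; the two values lie 0.6 kcal/mol apart, inside the margin.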